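`CO/[CH:6]=[CH:1]/[CH:4]=[CH2:3].O=C1C[C:7](=[CH2:8])C(=O)O1>>CO[C@H:6]1[CH:1]=[CH:4][CH2:3][CH2:8][C@@:7]12CC(=O)OC2=O`

`C/[CH:6]=[CH:1]/[CH:4]=[CH2:3].O=C1C[C:7](=[CH2:8])C(=O)O1>>C[C@@H:6]1[CH:1]=[CH:4][CH2:3][CH2:8][C@:7]12CC(=O)OC2=O`

The two reactions shown share their class: either one, taken from left to right as drawn, is a Diels-Alder reaction.

Both the methoxy member and the methyl member have the same molecule among the reactants on the left-hand side: a five-membered anhydride ring whose carbon C7 carries the methylene end C8 through a double bond. The second molecule on that side is in each case an open chain of four carbons, C3, C4, C1 and C6, with double bonds at C3-C4 and C1-C6 joined by the single bond C4-C1. The right-hand side of each reaction holds one molecule, in which a new six-membered carbon ring, made up of C3, C4, C1, C6, C7 and C8, shares C7 with the anhydride ring. Two bonds form, C3-C8 and C6-C7, and they close that ring. C3-C4, C1-C6 and C8-C7 each drops to a single bond, and C4-C1 rises to a double bond. The one group that is changed stands on C6: a methoxy group, bonded through its oxygen, in the methoxy member, and a methyl group in the methyl member. On both sides it stands directly on an atom whose bonds change: the end of the chain on the left-hand side, and the ring carbon bonded to C7 on the right-hand side.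

Right-hand side less left-hand side, taken between the separate, relaxed molecules of the two sides: that is either member's reaction energy; which member has the lower, that is the more negative, reaction energy is said only for differences above 1.0 kcal/mol; only the kind of energy changes; level and medium stay B3LYP-D3(BJ)/def2-SVP and the gas phase; the four numbers rest on the structures optimised at B3LYP-D3(BJ)/def2-SVP, on which the harmonic frequencies are computed at the same level; each free energy is that of ideal gases at 1 atm and 298.15 K; two molecules end as one in both reactions: translation and rotation are given up for vibration, a loss of entropy that the free energy counts and the electronic energy does not.

The reaction energies in electronic energy are -42.3 kcal/mol (the methoxy member) and -44.3 kcal/mol (the methyl member); the two differ by 2.0 kcal/mol, with the methyl member the lower.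

In free energy, -23.5 kcal/mol is computed as the reaction energy of the methoxy member, -24.1 kcal/mol as that of the methyl member; with a difference of 0.6 kcal/mol no lower member is named.

The difference, the methyl member's reaction energy less the methoxy member's, is what a formal exchange would cost or give: the methyl member's reaction forwards together with the methoxy member's backwards.

From electronic energy to free energy, +18.8 kcal/mol is the shift of the methoxy member's reaction energy and +20.2 kcal/mol that of the methyl member's; with its sign, the difference is -2.0 kcal/mol before and -0.6 kcal/mol after the change, 1.4 kcal/mol apart.

For this class the count runs over 3,577 pairs, which draw on 3,821 reactions: signs aside, the median is 18.9 kcal/mol for a reaction energy's shift and 0.4 kcal/mol for a difference's change, and 0.8 kcal/mol bounds the change in eight pairs out of ten; a lower member is named in electronic energy in 2,301 pairs; in free energy that member stays lower in 2,071, gives way in none, and the call is too close in 230; this pair was itself counted.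

If a further pair from the class is to be judged, the difference in electronic energy serves as the estimate in free energy, to within 0.8 kcal/mol eight times out of ten; the ranking is kept in 2,071 of 2,301 ranked pairs; single reaction energies are shifted at least twice as much, 18.9 kcal/mol against 0.4 kcal/mol in the median; the 0.8 kcal/mol reflects how the differences scatter, not how accurate the harmonic treatment is.

For this pair the rule is off by 1.4 kcal/mol, a miss outside the 0.8 kcal/mol that covers eight pairs in ten; and a ranking is possible in electronic energy (the methyl member lower) but not in free energy.

How often such an estimate holds was counted on some computed cases of the class; for further cases it may hold less often.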